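In `CC(C)C[C:6]#[N+:1][N-:2][C:4](C)=[CH2:3]>>CC(C)C[C:6]1=[N:1][N:2]=[C:4](C)[CH2:3]1`, the bond to be made is C6-C3, and the drawing marks none that has to be broken outright. As drawn, from left to right, this step is a 1,5-electrocyclisation of an N-vinyl nitrile imine. The reactant is an open chain with a formal plus charge on N1 and a formal minus charge on N2. A triple bond joins C6 to N1, and a double bond joins C4 to C3. C6 is the carbon end of that triple bond; it carries an isobutyl group, attached through the group's methylene carbon, and no hydrogen. At the other end of the chain, C3 is a methylene carbon with two hydrogens. C4, its neighbour, carries a methyl group and no hydrogen. The product is a neutral five-membered ring with two neighbouring nitrogens. Its new bond, C6-C3, joins the carbon bearing the isobutyl group to the methylene carbon. C4-C3 drops to a single bond, and N2-C4 rises to a double bond. C6-N1, drawn triple in the reactant, is drawn double in the product. Both formal charges are gone on the product side. All energies are electronic energies in the gas phase; reaction energies are differences between the reactant and the product, each at its lowest located minimum; the geometries come from B3LYP-D3(BJ)/def2-SVP and stay the same at both levels. At B3LYP/def2-SVP this step's reaction energy is -37.5 kcal/mol; at B3LYP-D3(BJ)/def2-SVP it is -38.9 kcal/mol, a shift of -1.4 kcal/mol. Among the 133 steps counted for this class, the same change of level shifts the reaction energy by -1.5 kcal/mol in the median, by -2.1 kcal/mol to -0.7 kcal/mol in eight of ten; this step, one of those counted, lies inside that span. For a further step in this class, its reaction energy at B3LYP/def2-SVP less 1.5 kcal/mol stands for the one at B3LYP-D3(BJ)/def2-SVP, give or take 0.8 kcal/mol, that span's farthest reach from its median; the margin is on the shift between the two levels alone, not on how accurate either level is. This step by the rule: -37.5 kcal/mol less 1.5 kcal/mol comes to -39.0 kcal/mol, against -38.9 kcal/mol at B3LYP-D3(BJ)/def2-SVP; 0.1 kcal/mol apart, inside the margin. This step's reaction energy is better taken from ωB97M-V/def2-TZVP, which on the same geometries gives -49.7 kcal/mol.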